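Question: which bonds change in `O=[C:5]=[CH:6]F.C1CCC(C[CH:4]=[O:9])C1>>O=[C:5]1[C@@H:6](F)[C@H:4](CC2CCCC2)[O:9]1`, and how high is the barrier of this step?

Answer: C6-C4 forms and C5-O9 forms, while C6-C5 drops to a single bond and C4-O9 drops to a single bond. The ketene `O=[C:5]=[CH:6]F` brings two of the labelled atoms. C5 is its central carbon, doubly bonded on one side to C6 and on the other to an oxygen that carries no label. C6 is the terminal carbon and bears one hydrogen and the fluorine. The aldehyde `[O:9]=[CH:4]CC1CCCC1` brings the other two: C4 is its carbonyl carbon and O9 its carbonyl oxygen. C4 also bears one hydrogen and a methylene group. That methylene group links C4 to a cyclopentane ring, and neither the link nor the ring has a bond on the list of changes.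

Now read the connections across the two partners. C6 of the ketene joins C4 of the aldehyde, and C5 of the ketene joins O9 of the aldehyde. The product `O=[C:5]1[O:9][C@@H:4](CC2CCCC2)[C@@H:6]1F` is a four-membered lactone. Going round it, C5 is bonded to C6, C6 to C4, C4 to O9, and O9 back to C5. C5 keeps the double bond to its unlabelled oxygen, and this is the one carbonyl group in the product. C6 and C4 are both drawn as stereocentres in the product, and neither is a stereocentre in the reactants. All of this happens in one step, with one saddle point between the complex of the two partners and the product.

Energies are electronic, at B3LYP-D3(BJ)/def2-SVP; the barrier is counted from the complex of the two partners; each number in a solvent rests on single points at the gas-phase geometries and is set against the gas phase; 0.5 kcal/mol or less counts as about the same.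

For this saddle point the calculation gives a barrier of 15.4 kcal/mol in the gas phase.

The conductor-like model lowers the barrier by 2.6 kcal/mol in acetonitrile and lowers it by 1.3 kcal/mol in toluene.

C5-O9 forms at the carbon that stays a carbonyl carbon.

SMD lowers the barrier by 3.2 kcal/mol in acetonitrile and lowers it by 1.7 kcal/mol in toluene.

The two continuum models part most for acetonitrile: SMD gives a barrier 0.6 kcal/mol lower than the conductor-like model.

In the drawn product, C6 bears the fluorine and C4 bears the methylene group.

The charges are IAO charges.

The labelled atoms are the aldehyde carbon C4, the aldehyde oxygen O9, the central ketene carbon C5 and the fluorine-bearing ketene carbon C6; at them C6-C4 forms and C5-O9 forms, C6-C5 drops to a single bond and C4-O9 drops to a single bond.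

Signs aside, the labelled atoms bear about as much charge at the transition state as at the reactant end of the path.

Take 100 steps computed alike whose labelled atoms bear about as much charge, signs aside, at the transition state: acetonitrile in the conductor-like model lowers the barrier in 51 of them, leaves it about the same in 33 and raises it in 16; this step is among the 51 with the lower barrier; in SMD acetonitrile lowers this step's barrier.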